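In `C/[N+:6]([CH2-:3])=[CH:9]/[C:1](C)=O.NC(=O)[CH:4]=[CH2:8]>>C[N:6]1[CH2:3][CH2:8][C@@H:4](C(N)=O)[C@H:9]1[C:1](C)=O` the bonds to be made are C9-C4 and C3-C8, and the drawing shows no bond that breaks outright. Take the two partners one at a time. In `[CH2-:3]/[N+:6](C)=[CH:9]\[C:1](C)=O`, N6 is bonded to C3, to C9 and to a methyl group. N6 is drawn with a positive formal charge and C3 with a negative one. C3 is a methylene end. C9 carries one hydrogen and the acetyl group, whose carbonyl carbon is C1. The other partner, `[CH2:8]=[CH:4]C(N)=O`, is a plain alkene: C8 is its methylene end, and C4 carries one hydrogen and the amide group. C4-C8 and N6-C9 drop to single bonds in the same step.

Now pair up the ends. The charged partner offers C3 and C9, with N6 between them, and the alkene offers C4 and C8. As drawn, C3 takes C8 and C9 takes C4. Reading round from the nitrogen gives N6, C3, C8, C4, C9 and back to N6. The product, `C[C:1](=O)[C@@H:9]1[C@H:4](C(N)=O)[CH2:8][CH2:3][N:6]1C`, has one five-membered ring holding one nitrogen and four carbons. The acetyl and amide groups end up on neighbouring ring carbons, C9 and C4. Each of these two carbons carries four different groups in the product, and the drawing fixes both centres. No hydrogen moves: C3 and C8 keep two each, and C4 and C9 keep one each. The amide nitrogen and the ketone oxygen take on no new bond. The formal charges of the drawing are gone, and N6 is a neutral ring nitrogen that keeps its methyl group. C9-C4 and C3-C8 form in the same step, and the transition state of that step has the exo shape. How high is the barrier of this step?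

No structure was relaxed in a solvent: each number there rests on single points at the gas-phase geometries and is set against the gas phase; energies are electronic, at B3LYP-D3(BJ)/def2-SVP, the barrier counted from the complex of the two partners; 0.5 kcal/mol or less counts as about the same. In the calculation, this exo transition state has a barrier of 4.7 kcal/mol in the gas phase. In the conductor-like model acetonitrile raises the barrier by 0.5 kcal/mol and toluene raises it by 0.3 kcal/mol: both count as about the same as in the gas phase. In SMD acetonitrile raises the barrier by 0.6 kcal/mol and toluene raises it by 0.6 kcal/mol. For each solvent the two continuum models, the conductor-like one and SMD, give barriers within 0.5 kcal/mol of each other. The charges are IAO charges. The labelled atoms are C1, C3, N6 and C9 of the partner with the formal charges and C4 and C8 of the amide; C9-C4 and C3-C8 form at them, and C4-C8 and N6-C9 drop to single bonds. Signs aside, the labelled atoms bear about as much charge at the transition state as at the reactant end of the path. Of every 100 steps computed alike whose labelled atoms bear about as much charge, signs aside, at the transition state, acetonitrile in the conductor-like model lowers the barrier in 48, leaves it about the same in 35 and raises it in 17: this step is one of the 35 with about the same barrier; in SMD acetonitrile raises this step's barrier.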